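The bonds we have to make and break stand in this drawing, `C1CCc2c(n([c:8](n2)[O-:3])-c2nc3cc(ccc3o2)F)C1.C[CH2:2][Br:5]>>c12ccc(cc2nc(-n2c3CCCCc3n[c:8]2[O:3][CH2:2]C)o1)F.[Br-:5]`: O3-C2 forms and C2-Br5 breaks. What happens here is a substitution of halide by an aryloxide. In the substrate O3 bears the formal negative charge and is bonded to C8; in the bromoethane C2 is bonded to Br5 and to a methyl group. On the product side O3 links C2 to C8, and Br5 stands alone as bromide.

We have one saddle point to talk about and several questions to put to it. How high is it? In which kind of energy do we quote it? From which zero do we count? Let us fix a setting before we write any figure on the board: barriers start from the separated molecules, in gas-phase electronic energy, unless noted. The source of energies and geometries is the neural network potential OrbMol v2. Here the calculation gives the step a 6.0 kcal/mol barrier in electronic energy above the separated molecules. The path was traced from a single starting conformer.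

Now the kind of energy. Our next entry is free energy, with the low modes treated after Grimme. That treatment describes each vibration as something between an oscillator and a free rotor, closer to the rotor the softer the vibration. In free energy (Grimme's treatment of low modes, at 298 K and 1 atm), the barrier counted from the separated molecules lies 13.2 kcal/mol above its value in electronic energy. The step then carries a 19.2 kcal/mol barrier in free energy above the isolated molecules.

Now the zero. Two partners offer two of them: the separated molecules, or the two molecules lying together as one unit. Back in electronic energy, the step carries a 17.0 kcal/mol barrier in electronic energy above the complex of the two partners. Counting from the complex of both partners instead of the isolated molecules puts 11.0 kcal/mol on the electronic barrier. For free energy, the matching entry is an 18.0 kcal/mol barrier in free energy above the two partners' complex. The potential imitates ωB97M-V/def2-TZVPD.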